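`CCC(C)=[C:4]=[O:5].C[C:1](F)=[C:9]=O`

Bonds to make: C1-C4 and C9-O5, in `CCC(C)=[C:4]=[O:5].C[C:1](F)=[C:9]=O>>CC/C(C)=[C:4]1\[O:5][C:9](=O)[C@:1]1(C)F`. C1-C9 drops to a single bond and C4-O5 drops to a single bond; as drawn, no bond is cut outright. As drawn, from left to right, this step is a [2+2] cycloaddition of two ketenes to a 4-alkylidene beta-lactone (the diketene type).

Sorting out the atoms, for my own later use. In the left-hand ketene the central carbon is C4 and its oxygen is O5, while the terminal carbon, unlabelled, carries an ethyl group and a methyl group. In the right-hand ketene the central carbon is C9, its oxygen is unlabelled, and the terminal carbon is C1, which carries a methyl group and a fluorine. The two molecules do not meet like with like: C1-C4 joins the terminal carbon of the fluorinated ketene to the central carbon of the ethyl-methyl ketene. C9-O5 joins the central carbon of the fluorinated ketene to the oxygen of the ethyl-methyl ketene.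

Now the right-hand side, atom by atom. C1 has four single bonds: to its methyl group, to its fluorine, to C4 and to C9. It is a stereocentre, drawn with a defined configuration. C4 stays doubly bonded to the carbon bearing the ethyl and methyl groups, and that carbon takes on no new bond. C9 keeps the double bond to its own oxygen and is now a carbonyl carbon, singly bonded to C1 and to O5. O5 ends up as the link between C4 and C9.

The product holds a four-membered ring of three carbons and one oxygen. Walking round it goes from C1 to C4, on to O5, on to C9 and back to C1. C1-C4 and C9-O5 are the new sides, and C4-O5 and C1-C9 are the sides that come from the double bonds of the ketenes.

As for what sits at the reacting atoms: fluorine and methyl stand directly on C1, the ethyl and methyl groups stand one atom away from C4, on the alkylidene carbon, and C9 bears only its carbonyl oxygen. O5 bears nothing beyond its bonds to C4 and C9.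

Counted from the complex of the two partners, the energies are electronic, at B3LYP-D3(BJ)/def2-SVP in the gas phase; how far a bond has come is measured by the share made of its change in Wiberg bond order from end to end of the path. This step's barrier is 19.1 kcal/mol and its reaction energy -38.6 kcal/mol. The saddle point has C1-C4 at 2.03 Å (bond order 0.36) and C9-O5 at 2.26 Å (bond order 0.16). 26%: so far, on the mean, the two forming bonds have come at the saddle point; over 251 steps of the class, computed alike, the median is 33%, and the middle eight tenths run from 26% to 44%: this step lies at the lower edge of that span, within a point of its end. These steps split at their median reaction energy, -30.8 kcal/mol: the more downhill half has its saddle points at a median of 28%, the other half at 39%: in this class the bonds have come less far at the saddle points of the more downhill steps; this step is of the more downhill half. Beside two other classes computed alike, from the most downhill on, each with its median reaction energy and the median of how far the bonds have come at its saddle points: an addition of a singlet carbene to an alkyne (a cyclopropene forms), 45 steps: -66.8 kcal/mol, 26%; this step's class, 251 steps: -30.8 kcal/mol, 33%; a Chugaev elimination, 42 steps: +2.6 kcal/mol, 45%. In 97 of every 100 steps of this step's class the bond that stands in C1-C4's place is further along at the saddle point than the one in C9-O5's, in 0 the other way round; in 3 the two are level or no call can be made; in this step C1-C4 is the further along. A next step of this step's class has 11 points to allow for around the class's median: eight of ten or more of its steps keep within that; less far the more downhill that next step is.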